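`Cl[c:4]1o[cH:1][cH:5][cH:7]1.COC(=O)C[CH:2]=[O:9]`

I have two bonds to make, C4-C2 and C1-O9, in `Cl[c:4]1o[cH:1][cH:5][cH:7]1.COC(=O)C[CH:2]=[O:9]>>COC(=O)C[C@H:2]1[C@@:4]2(Cl)O[C@H:1]([CH:5]=[CH:7]2)[O:9]1`. C4 carries the chlorine, and C1 is the other ring carbon beside the ring oxygen. C2 is the aldehyde carbon of `COC(=O)C[CH:2]=[O:9]`, and O9 is its oxygen. No bond has to break outright. C2-O9 drops to a single bond. C4-C7 and C5-C1 drop to single bonds as well, and C7-C5 rises to a double bond. The step drawn here, read from left to right, is a hetero-Diels-Alder reaction of a diene with a heterodienophile.

I check the drawn product. The chlorine stays on C4, the old ring oxygen still joins C4 to C1, and C2 keeps its methylene with the ester group.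

I take the saddle point and the minima on both sides as optimised at B3LYP-D3(BJ)/def2-SVP. At that saddle point the reacting atoms form a ring of six atoms, and the shape is exo. Every other level is a single point on these structures. How high is the barrier at the level of the geometry? What do the other levels give for this same saddle point? And what separates the two sides of the step?

Unless the sentence names something else, read every energy as electronic energy at B3LYP-D3(BJ)/def2-SVP in the gas phase and every barrier as measured from the separated molecules. I start at the level of the geometry, where the calculation arrives at a barrier of 22.3 kcal/mol above the separated molecules, in electronic energy at B3LYP-D3(BJ)/def2-SVP in the gas phase. Now I change the functional and keep the basis set. This single point yields a barrier of 24.6 kcal/mol above the separated molecules, in electronic energy at ωB97X-D/def2-SVP//B3LYP-D3(BJ)/def2-SVP in the gas phase. Next I keep that functional and change the basis set. The saddle point then carries a barrier of 28.1 kcal/mol above the separated molecules, in electronic energy at ωB97X-D/def2-TZVP//B3LYP-D3(BJ)/def2-SVP in the gas phase.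

Now the two sides of the step. At the level of the geometry I have a 0.6 kcal/mol reaction energy between the separate, relaxed molecules of the two sides, in electronic energy at B3LYP-D3(BJ)/def2-SVP in the gas phase. The second level brings a -2.6 kcal/mol reaction energy between the separate, relaxed molecules of the two sides, in electronic energy at ωB97X-D/def2-SVP//B3LYP-D3(BJ)/def2-SVP in the gas phase. The third level brings a 2.1 kcal/mol reaction energy between the separate, relaxed molecules of the two sides, in electronic energy at ωB97X-D/def2-TZVP//B3LYP-D3(BJ)/def2-SVP in the gas phase.

Now I set each single point against the level of the geometry, in the same order. In electronic energy in the gas phase, the change from B3LYP-D3(BJ)/def2-SVP to ωB97X-D/def2-SVP//B3LYP-D3(BJ)/def2-SVP raises the barrier, counted from the separated molecules, by 2.3 kcal/mol. Then I take the other single point. In electronic energy in the gas phase, the change from B3LYP-D3(BJ)/def2-SVP to ωB97X-D/def2-TZVP//B3LYP-D3(BJ)/def2-SVP raises the barrier, counted from the separated molecules, by 5.8 kcal/mol. Outside that comparison, ωB97M-V/def2-TZVP, which benchmarks usually find more accurate, gives this step a reaction energy of -3.4 kcal/mol on the same geometries. In electronic energy the step is therefore downhill, not uphill.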